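In `CC(C)(c1ncco1)[C:5]#[CH:8].C[S:7][OH:6]>>CC(C)(c1ncco1)[C:5](=[CH2:8])[S@:7](C)=[O:6]`, the alkyne carbon C5 is bonded to a carbon that bears two methyl groups and an oxazole ring, and the terminal alkyne carbon C8 carries one hydrogen. In the other molecule, S7 bears a methyl group and O6, and O6 bears H6. The step drawn here, read from left to right, is a syn addition of a sulfenic acid to an alkyne over five centres, giving the vinyl sulfoxide. The oxazole ring is five-membered, with one nitrogen and one oxygen, and the ring carbon flanked by these two atoms is the one bonded to the carbon with the methyl groups. Two new bonds are drawn in the product: C5-S7 joins the internal alkyne carbon to the sulfur, and C8-H6 joins the terminal carbon to the hydrogen that passes from O6. O6-H6 breaks. C8-C5, drawn as a triple bond in the alkyne, is drawn as a double bond in the product, where C8 is a methylene end carrying the former H6 and its original hydrogen. C5 carries S7, C8 and the carbon with the two methyl groups. S7 carries its methyl group, C5 and a doubly bonded O6, and it is drawn as a stereocentre of one defined configuration. The geometries are those optimised in the gas phase, and a solvent model enters by single-point energies on them; barriers are heights above the separated molecules; every barrier here is an electronic energy at B3LYP-D3(BJ)/def2-SVP. For this step the calculation gives a barrier of 4.2 kcal/mol in the gas phase and of 7.7 kcal/mol in a conductor-like polarizable continuum model of acetonitrile; the shift with the change of medium is +3.5 kcal/mol. Among the steps counted for the class, 338 in all, the barrier shifts by a median of +3.0 kcal/mol, in eight of ten steps by +2.3 kcal/mol to +3.7 kcal/mol; this step belongs to those counted and lies within that span. With a further step of the class in view, add 3.0 kcal/mol to its barrier in the gas phase to estimate the one in the conductor-like model of acetonitrile; the margin that goes with the estimate is 0.7 kcal/mol, the farthest that the span runs from its median; the margin is as wide as the shift scatters in the class and says nothing of a model's accuracy. For the step at hand, 4.2 kcal/mol plus 3.0 kcal/mol gives 7.2 kcal/mol; the calculation in the conductor-like model of acetonitrile gives 7.7 kcal/mol; the gap, 0.5 kcal/mol, lies inside the margin; with nothing added the gap would be 3.5 kcal/mol.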